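All the forecaster had to go on was the chemist's usual starting point: the structures, the bonds that change, the level, the medium and the question asked. The forecaster had no number from the calculation in hand. The step, drawn with labels on the reacting atoms, is `CO/[CH:3]=[CH:4]/[CH:1]=[CH:9]/COC[CH:8]=[CH2:6]>>CO[C@@H:3]1[CH2:6][C@H:8]2COC[C@@H:9]2[CH:1]=[CH:4]1`.

The step drawn here, read from left to right, is an intramolecular Diels-Alder reaction.

Reading the drawing is simple enough. C3, C4, C1 and C9 form the diene, with a methoxy group on C3. C8 and C6 are the two carbons of the terminal vinyl group. A methylene, an oxygen and a second methylene tie C8 back to C9. Two bonds form, C9-C8 and C3-C6. C1-C4 rises to a double bond, and C9-C1, C4-C3 and C8-C6 each drop to a single bond. The product has a six-membered carbon ring fused to a five-membered ring holding the oxygen. The path in question is the one with a trans ring fusion.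

Now the forecaster's thinking, starting with the barrier. The forecaster reasoned that the vinyl group lacked an activating group. The electronic drive should then be weak. It reasoned that the tether would ease the entropy cost of bringing the two ends into reach. The trans arrangement should add a price of its own in the tether. It assumed that the reactant minimum would be an extended shape that must fold before reacting. The forecaster inferred a figure for the barrier from these points.

The forecaster expected the two forming bonds to be unequal. It reasoned that the short linker would enforce C9-C8. It argued that the methoxy group on C3 would push electron density toward C9. The larger frontier-orbital coefficient should then sit on C9. C9-C8 should be the shorter and more advanced bond, and C3-C6 should trail it. The forecaster reasoned that both distances would sit between a full bond and nonbonded contact. It expected only a moderately exothermic reaction. It concluded that the transition state should lie centrally between reactant and product.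

Anyone planning this step asks about the energy before anything else. Unless the sentence names something else, read every energy as electronic energy at ωB97M-V/def2-TZVP on geometries from B3LYP-D3(BJ)/def2-SVP in the gas phase and every barrier as measured from the minimum at the reactant end of the path. Over the whole step the calculation gives a -35.3 kcal/mol reaction energy at ωB97M-V/def2-TZVP//B3LYP-D3(BJ)/def2-SVP in the gas phase, in electronic energy, between the minima at the two ends of the path. How high is the climb from the open chain? It comes out as a barrier of 23.5 kcal/mol at ωB97M-V/def2-TZVP//B3LYP-D3(BJ)/def2-SVP in the gas phase, in electronic energy, above the minimum at the reactant end of the path. The blind forecast of 27.0 kcal/mol for the barrier in electronic energy above the minimum at the reactant end of the path at ωB97M-V/def2-TZVP//B3LYP-D3(BJ)/def2-SVP in the gas phase turned out 3.5 kcal/mol too high.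

Next comes the saddle point itself, which has a single imaginary frequency of 483i cm-1. The path runs in one stage. How far apart are the reacting carbons there? The optimised structure has C9-C8 measuring 2.11 Å at the transition state. The forecast of 2.15 Å for C9-C8 turned out 0.04 Å too long, which counts as a hit. The bond at the methoxy end has C3-C6 measuring 2.29 Å. The forecast of 2.35 Å for C3-C6 turned out 0.06 Å too long, which counts as a hit. The closed rings have C9-C8 measuring 1.53 Å at the product end of the path and C3-C6 measuring 1.55 Å.

Distances tell only part of what a chemist wants from this structure, so bond orders come in as well. The charges are IAO charges and the bond orders are of Wiberg's kind, in the IAO basis, at B3LYP-D3(BJ)/def2-SVP. The two new bonds carry a bond order of 0.40 for C9-C8 at the transition state and a bond order of 0.34 for C3-C6. Along the diene carbons the structure has a bond order of 1.43 for C9-C1, a bond order of 1.41 for C1-C4 and a bond order of 1.41 for C4-C3. The vinyl group has a bond order of 1.48 for C8-C6.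

How much of the bond making has happened at this point? C9-C8 has made 40% of its change in bond order, and C3-C6 has made 35% of its change in bond order. On average the two forming bonds stand at 38% of their change in bond order. The pair of new bonds shows a synchronicity of 0.93 at the transition state. C9-C8 makes up 50% of the stretching of the two forming bonds in the imaginary mode, and C3-C6 makes up 50% of the stretching of the two forming bonds in the imaginary mode. As for where the saddle point sits on the path, the blind forecast that the transition state would be central does not hold: this is an early transition state.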